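`[nH]1[cH:5][n:7][c:2]([CH3:3])[cH:9]1`

Two bonds carry this step: C3-H3 breaks and N7-H3 forms. In the reactant `[nH]1[cH:5][n:7][c:2]([CH3:3])[cH:9]1`, a five-membered ring holds two nitrogen atoms, one of them bearing a hydrogen and the other, N7, bearing none. C2 is a ring carbon joined to N7, to the ring carbon C9 and to the methyl carbon C3. H3 is one of the methyl hydrogens, and N7 stands two bonds from C3, with C2 between them. The hydrogen therefore passes from the carbon outside the ring to the ring nitrogen next to the carbon that holds the methyl group. In the product `N1[CH+:5][NH:7][C:2](=[CH2:3])[CH-:9]1`, both nitrogens bear a hydrogen and C3 is a methylene end. C3-C2 rises to a double bond. The drawing places a positive formal charge on C5 and a negative one on C9. The whole change is `[nH]1[cH:5][n:7][c:2]([CH3:3])[cH:9]1>>N1[CH+:5][NH:7][C:2](=[CH2:3])[CH-:9]1`.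

The saddle point and the minima on both sides of it were optimised at B3LYP-D3(BJ)/def2-SVP in the gas phase; every other level enters as a single point on those structures. How high is the climb to the saddle point? By how much does its value differ when the dispersion term is left out, and when the energy is taken at ωB97M-V/def2-TZVP? For what comes next, energies are given in electronic energy at B3LYP-D3(BJ)/def2-SVP in the gas phase, unless something else is named, and a barrier is counted from the minimum at the reactant end of the path.

The shifts are told ahead of the barriers. For the dispersion term, the calculation finds that at B3LYP-D3(BJ)/def2-SVP, in electronic energy, the D3(BJ) dispersion term moves the barrier, counted from the minimum at the reactant end of the path, by 0.4 kcal/mol, which counts as about the same. For the remaining level, set against B3LYP-D3(BJ)/def2-SVP, ωB97M-V/def2-TZVP//B3LYP-D3(BJ)/def2-SVP raises the barrier, counted from the minimum at the reactant end of the path, by 1.2 kcal/mol, both in electronic energy in the gas phase.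

Then the barriers themselves: with the saddle point and the minima on both sides kept as optimised at B3LYP-D3(BJ)/def2-SVP, the barrier in electronic energy above the minimum at the reactant end of the path in the gas phase comes to 81.3 kcal/mol at B3LYP-D3(BJ)/def2-SVP, 81.7 kcal/mol at B3LYP/def2-SVP and 82.6 kcal/mol at ωB97M-V/def2-TZVP.

The other open question is where the product minimum lies with respect to the reactant minimum. The geometry's own level yields a reaction energy in electronic energy between the minima at the two ends of the path at B3LYP-D3(BJ)/def2-SVP in the gas phase that comes to 48.4 kcal/mol. Leaving out the dispersion term yields a reaction energy in electronic energy between the minima at the two ends of the path at B3LYP/def2-SVP//B3LYP-D3(BJ)/def2-SVP in the gas phase that comes to 48.8 kcal/mol. The remaining single points yield a reaction energy in electronic energy between the minima at the two ends of the path at ωB97M-V/def2-TZVP//B3LYP-D3(BJ)/def2-SVP in the gas phase that comes to 52.6 kcal/mol.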